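`COC(=O)[c:2]1[n:1][n:9][cH:4][n:5][n:11]1.C[Si](C)(C)[C:8]#[CH:7]`

Look at what sits on the reacting atoms. C2 carries the ester group and C4 a hydrogen. On the alkyne, C8 carries the trimethylsilyl group and C7 a hydrogen. The ring that holds the two carbons is six-membered, with four nitrogens. Here is the reaction as drawn: `COC(=O)[c:2]1[n:1][n:9][cH:4][n:5][n:11]1.C[Si](C)(C)[C:8]#[CH:7]>>COC(=O)[C@@:2]12[N:1]=[N:9][C@@H:4]([N:5]=[N:11]1)[CH:7]=[C:8]2[Si](C)(C)C`. The step drawn here, read from left to right, is a Diels-Alder reaction of an azine with an alkyne. Which bonds must form? C2-C8 and C4-C7 are the two new bonds, and the triple bond C8-C7 drops to a double bond.

What would you make of this from the structures alone? The forecaster reasoned that the ester group would lower the vacant orbitals of the ring. It argued that silicon should stabilize developing positive character at C8, but it mistook the site: silicon chiefly stabilizes positive charge at the beta carbon, here C7. An alkyne was expected to react slowly, since its pi system should be less polarizable. The ester and the silicon should still bring the barrier somewhat below that of a simple alkyne with an unactivated ring. For the overall energy, the forecaster reasoned that two new carbon-carbon sigma bonds should outweigh one alkyne pi bond and the slight stabilization of the ring. It expected the two azo groups and the bicyclic framework to take some of the gain back, and the net should still be clearly downhill.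

Now fix the convention: unless something else is named, barriers are counted from the separated molecules and given in electronic energy, in the gas phase, at ωB97M-V/def2-TZVP//B3LYP-D3(BJ)/def2-SVP. How high is the climb, then? The calculation gives a barrier of 14.6 kcal/mol in electronic energy above the separated molecules at ωB97M-V/def2-TZVP//B3LYP-D3(BJ)/def2-SVP in the gas phase. The blind forecast of 22.0 kcal/mol for the barrier in electronic energy above the separated molecules at ωB97M-V/def2-TZVP//B3LYP-D3(BJ)/def2-SVP in the gas phase came out 7.4 kcal/mol too high.

From where is that count taken? The partners can also start from their complex, and then the calculation reports a barrier of 22.8 kcal/mol in electronic energy above the complex of the two partners at ωB97M-V/def2-TZVP//B3LYP-D3(BJ)/def2-SVP in the gas phase. Counted from the complex of the two partners the barrier in electronic energy at B3LYP-D3(BJ)/def2-SVP in the gas phase is 11.6 kcal/mol higher than counted from the separated molecules. One caution: in a basis of this size each partner borrows the other's basis functions once the two are close, which lowers the complex and the transition state by a few kcal/mol against the separated molecules (basis-set superposition).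

What happens when you keep the geometries and change the method? On the geometries optimised at B3LYP-D3(BJ)/def2-SVP, the saddle point's and those of the minima on both sides, the barrier in electronic energy above the separated molecules in the gas phase comes to 8.5 kcal/mol at B3LYP-D3(BJ)/def2-SVP, 10.7 kcal/mol at M06-2X/6-31G(d), 14.6 kcal/mol at ωB97X-D/6-311+G(d,p), 13.2 kcal/mol at ωB97X-D/def2-SVP and 14.6 kcal/mol at ωB97M-V/def2-TZVP. How far does each move from the geometry's own level? From B3LYP-D3(BJ)/def2-SVP to M06-2X/6-31G(d)//B3LYP-D3(BJ)/def2-SVP the barrier, counted from the separated molecules, rises by 2.2 kcal/mol; both barriers are in electronic energy in the gas phase. Next, from B3LYP-D3(BJ)/def2-SVP to ωB97X-D/def2-SVP//B3LYP-D3(BJ)/def2-SVP the barrier, counted from the separated molecules, rises by 4.7 kcal/mol; both barriers are in electronic energy in the gas phase. Third, from B3LYP-D3(BJ)/def2-SVP to ωB97X-D/6-311+G(d,p)//B3LYP-D3(BJ)/def2-SVP the barrier, counted from the separated molecules, rises by 6.1 kcal/mol; both barriers are in electronic energy in the gas phase.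

What does a surrounding medium do? Going from the gas phase to a conductor-like polarizable continuum model of acetonitrile at B3LYP-D3(BJ)/def2-SVP, in electronic energy, raises the barrier, counted from the separated molecules, by 1.3 kcal/mol. In turn, going from the gas phase to the SMD (solvation model based on density) continuum model of acetonitrile at B3LYP-D3(BJ)/def2-SVP, in electronic energy, raises the barrier, counted from the separated molecules, by 2.8 kcal/mol. For the second solvent, going from the gas phase to a conductor-like polarizable continuum model of toluene at B3LYP-D3(BJ)/def2-SVP, in electronic energy, moves the barrier, counted from the separated molecules, by 0.9 kcal/mol: the two values count as about the same. With the other model, going from the gas phase to the SMD (solvation model based on density) continuum model of toluene at B3LYP-D3(BJ)/def2-SVP, in electronic energy, raises the barrier, counted from the separated molecules, by 3.1 kcal/mol.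

Where does the step lead? The path ends with a reaction energy of -31.3 kcal/mol in electronic energy between the minima at the two ends of the path at ωB97M-V/def2-TZVP//B3LYP-D3(BJ)/def2-SVP in the gas phase. The calculation also finds a reaction energy of -30.5 kcal/mol in electronic energy between the minima at the two ends of the path at B3LYP-D3(BJ)/def2-SVP in the gas phase. The step closes with a reaction energy of -39.5 kcal/mol in electronic energy between the separate, relaxed molecules of the two sides at ωB97M-V/def2-TZVP//B3LYP-D3(BJ)/def2-SVP in the gas phase. The blind forecast of -30.0 kcal/mol for the reaction energy in electronic energy between the separate, relaxed molecules of the two sides at ωB97M-V/def2-TZVP//B3LYP-D3(BJ)/def2-SVP in the gas phase came out 9.5 kcal/mol too high.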